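In `C[C@H]1[C@H](S(C)(=O)=O)[C@@H:1]2[CH:9]=[CH:6][C@H:3]1[N:7]=[N:2]2>>C[C@H]1[C@H](S(C)(=O)=O)[CH:1]=[CH:9][CH:6]=[CH:3]1.[N:7]#[N:2]` the bonds C3-N7 and N2-C1 have to break, and what has to be made is extra bonding between atoms that are already neighbours. As drawn, from left to right, this step is a retro-Diels-Alder loss of dinitrogen from the bicyclic adduct of an azine and an alkene. The reactant is a bicycle with C1 and C3 as bridgeheads, each bearing one hydrogen. Three two-atom bridges link them: N2 and N7, joined by a double bond; C9 and C6, also joined by a double bond; and a saturated pair of ring carbons. C1 is bonded to N2, C9 and the ring carbon carrying the methylsulfonyl group. C3 is bonded to N7, C6 and the ring carbon carrying the methyl group. The nitrogen bridge leaves as dinitrogen, in which N7-N2 rises to a triple bond. What remains is a six-membered carbon ring, a cyclohexadiene: C1-C9 and C3-C6 rise to double bonds, C9-C6 drops to a single bond, and C1 and C3 each now bear their hydrogen and two ring carbons. Counted from the reactant at its lowest located minimum: electronic energies, gas phase, geometries from B3LYP-D3(BJ)/def2-SVP throughout. This step's barrier is 6.0 kcal/mol at B3LYP-D3(BJ)/def2-SVP and 4.7 kcal/mol at B3LYP-D3(BJ)/def2-TZVP: it moves by -1.3 kcal/mol. The class's own record, 376 steps computed alike: a median move of -1.3 kcal/mol, eight of ten from -1.5 kcal/mol to -1.1 kcal/mol: this step lies inside that span. For a next step of this class computed alike: add the class's median to the barrier at B3LYP-D3(BJ)/def2-SVP and allow for 0.2 kcal/mol: in eight of ten or more of these steps the sum lay that near the barrier at B3LYP-D3(BJ)/def2-TZVP. If nothing is added, this step's barrier at B3LYP-D3(BJ)/def2-SVP is 1.3 kcal/mol off the one at B3LYP-D3(BJ)/def2-TZVP; adding the median gives 4.7 kcal/mol and leaves 0.0 kcal/mol: within the allowance. The 376 steps counted do not include this step.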